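How do I read this step from its structures, and what should I allow for when I meet a next step of the same class?

Look at which groups sit on the reacting atoms in the reaction as drawn: `CS[CH:7]=[C:5]=O.Fc1cc(F)cc([CH:4]=[O:3])c1>>CS[C@H:7]1[C:5](=O)[O:3][C@H:4]1c1cc(F)cc(F)c1`. As drawn, from left to right, this step is a [2+2] cycloaddition of a ketene with a carbonyl compound to a beta-lactone.

On the ketene side, C7 carries a methylthio group through its sulfur atom, one hydrogen, and a double bond to C5. C5 is the middle carbon of the ketene: it has a double bond to C7, a double bond to an oxygen atom that bears no label, and nothing else. On the aldehyde side, C4 is the formyl carbon. It carries one hydrogen, a double bond to O3, and a benzene ring. That ring has two fluorine atoms, each in a meta position relative to the ring carbon joined to C4. O3 carries nothing beyond its double bond to C4.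

Now the changes. The two molecules join through two new bonds, and each links one atom of the ketene to one atom of the aldehyde. C7-C4 forms between the sulfur-bearing carbon and the formyl carbon. C5-O3 forms between the middle carbon of the ketene and the aldehyde oxygen. C7-C5 drops to a single bond, and C4-O3 drops to a single bond. The unlabelled oxygen on C5 keeps its double bond.

What is new in the product is a four-membered ring of C7, C5, O3 and C4, with C5 as its carbonyl carbon. C7 now bears the methylthio group and one hydrogen, C4 bears the difluorophenyl ring and one hydrogen, and each of these two carbons is drawn as a stereocentre.

The geometries come from B3LYP-D3(BJ)/def2-SVP; the barriers, electronic energies in the gas phase, count from the separated molecules. This step's barrier reads 15.0 kcal/mol at B3LYP-D3(BJ)/def2-SVP and 18.2 kcal/mol at B3LYP-D3(BJ)/def2-TZVP, a move by +3.2 kcal/mol. Eight of ten of the 357 steps of its class computed alike show a move between +2.2 kcal/mol and +4.1 kcal/mol, with a median of +3.0 kcal/mol: this step lies inside that span. A next step of this class computed alike: its barrier at B3LYP-D3(BJ)/def2-SVP plus the class's median, give or take 1.1 kcal/mol, is what to expect at B3LYP-D3(BJ)/def2-TZVP: it held in eight of ten or more of these steps. Tried on this step: 18.0 kcal/mol expected, 18.2 kcal/mol found at B3LYP-D3(BJ)/def2-TZVP: off by 0.2 kcal/mol, inside the allowance.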